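In `[CH:9]#[N+:7][NH-:3].CC[C:4](C1CC1)=[O:2]>>CC[C@:4]1(C2CC2)[NH:3][N:7]=[CH:9][O:2]1`, hydrogen alone sits on the two end atoms of the three-atom chain, C9 and N3, and the carbonyl carbon C4 bears an ethyl group and a cyclopropyl group. The step drawn here, read from left to right, is a 1,3-dipolar cycloaddition of a nitrile imine to a carbonyl group.

The chain in `[CH:9]#[N+:7][NH-:3]` runs from C9 through N7 to N3. C9 is joined to N7 by a triple bond, N7 carries the formal positive charge, and N3 carries the formal negative charge. N7 bears no group beyond its two neighbours in the chain. The partner `CC[C:4](=[O:2])C1CC1` is a ketone: O2 stands on C4 by a double bond and bears nothing else. The methylene carbon of the ethyl group is bonded directly to C4, and so is one carbon of the three-membered ring. No bond of either group is among those that change.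

Two bonds form in this step. C9-O2 joins the carbon end of the chain to the carbonyl oxygen, and N3-C4 joins the nitrogen end of the chain to the carbonyl carbon. O2-C4 drops to a single bond. C9-N7 is drawn as a triple bond on the left and as a double bond on the right. At the saddle point the reacting atoms form a ring of five atoms.

The product `CC[C@:4]1(C2CC2)[NH:3][N:7]=[CH:9][O:2]1` contains a new five-membered ring and has no formal charges. C4 now bears the ethyl group, the cyclopropyl group, O2 and N3, and it is drawn as a stereocentre. N3 and C9 each keep their hydrogen.

Counted from the separated molecules: electronic energies, gas phase, geometries from B3LYP-D3(BJ)/def2-SVP throughout. From M06-2X/def2-TZVP to ωB97M-V/def2-TZVP this step's barrier goes from 13.0 kcal/mol to 10.7 kcal/mol: by -2.3 kcal/mol. Its class, 39 steps computed alike, has a median of -2.0 kcal/mol for that change, with eight of ten from -3.3 kcal/mol to -1.5 kcal/mol: this step lies inside that span. A next step of this class computed alike: its barrier at M06-2X/def2-TZVP plus the class's median, give or take 1.3 kcal/mol, is what to expect at ωB97M-V/def2-TZVP: it held in eight of ten or more of these steps. This step's own sum, 11.0 kcal/mol, misses its barrier at ωB97M-V/def2-TZVP by 0.3 kcal/mol: within the allowance; with nothing added the two barriers lie 2.3 kcal/mol apart; this step is itself among the 39 steps counted.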